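Take `C[N-:8][N+:7]#[C:1]C(F)(F)F.CC[C:2](C)=[CH2:4]>>CC[C@:2]1(C)[C:1](C(F)(F)F)=[N:7][N:8](C)[CH2:4]1` and name the bonds that have to be made: C1-C2 and N8-C4. As drawn, from left to right, this step is a 1,3-dipolar cycloaddition of a nitrile imine to an alkene.

What are you looking at on the left? The nitrile imine `C[N-:8][N+:7]#[C:1]C(F)(F)F` has a chain of three reacting atoms, N8, N7 and C1, with N7 in the middle. N8 carries a methyl group and the formal negative charge, N7 carries the formal positive charge, and C1 carries a trifluoromethyl group. The alkene `CC[C:2](C)=[CH2:4]` has C4 as its methylene end, and its other alkene carbon, C2, carries a methyl group and an ethyl group.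

Which atom meets which? Read it from the labels: C1 of the nitrile imine bonds to C2 of the alkene, and N8 bonds to the methylene end, C4. What else changes in the drawing? The C1-N7 bond drops from a triple to a double bond, and the C2-C4 bond drops to a single bond. Between N7 and N8 the drawing shows one line on both sides of the arrow. Does any atom leave? You can count them: every atom of both molecules stays in the one product.

At the saddle point, the five reacting atoms C1, C2, C4, N8 and N7 form a ring.

And what is new in the product `CC[C@@:2]1(C)[CH2:4][N:8](C)[N:7]=[C:1]1C(F)(F)F`? It has a five-membered ring, closed by the new bonds C1-C2 and N8-C4. Both nitrogens are neutral, and C2 now bears four carbon neighbours: the methyl group, the ethyl group, C1 and C4.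

B3LYP-D3(BJ)/def2-SVP, gas phase, for energies, geometries and harmonic frequencies alike; in this class two molecules meet at the saddle point, and both barriers count from the separated molecules. The energy that vibrations keep at absolute zero, the zero-point energy, differs between starting point and saddle point: that difference is added. 3.5 kcal/mol in electronic energy, 4.4 kcal/mol with zero-point energy: a correction of +0.9 kcal/mol. In the 176 reactions counted for this class the median correction is +1.4 kcal/mol, four in five from +0.8 kcal/mol to +1.6 kcal/mol. Adding 1.4 kcal/mol to the electronic barrier of each of these reactions gave the one with zero-point energy to within 0.6 kcal/mol in at least four cases in five: the margin to keep. Here: 3.5 kcal/mol plus 1.4 kcal/mol makes 4.9 kcal/mol, against 4.4 kcal/mol computed: 0.5 kcal/mol apart, inside the margin.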